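`CC(C)(C)[CH2:6][CH2:2][O:9][C:4](C(F)(F)F)=[O:1]`

Which bonds change in the step below, between which atoms, and what stands at those atoms? A tert-butyl group sits on C6 and the ester oxygen O9 sits on the neighbouring C2 in the reaction `CC(C)(C)[CH2:6][CH2:2][O:9][C:4](C(F)(F)F)=[O:1]>>CC(C)(C)[CH:6]=[CH2:2].FC(F)(F)[C:4](=[O:9])[OH:1]`.

The step drawn here, read from left to right, is an ester pyrolysis (syn elimination of an acid from a carboxylic or carbonic ester).

The reactant `CC(C)(C)[CH2:6][CH2:2][O:9][C:4](=[O:1])C(F)(F)F` is an ester: C4 carries the trifluoromethyl group, a double bond to O1 and a single bond to O9, and O9 links it to C2. C2 is a methylene carbon between O9 and C6. C6 is a methylene carbon as well, with H6 as one of its two hydrogens and the tert-butyl group as its other carbon neighbour. The product side holds two molecules. The alkene `[CH2:2]=[CH:6]C(C)(C)C` has C2 as its methylene end and the tert-butyl group on C6. The acid `[O:9]=[C:4]([OH:1])C(F)(F)F` is trifluoroacetic acid, with the former H6 on O1. H6 passes from C6 to O1: H6-C6 breaks and H6-O1 forms. C2-O9 breaks as well. C6-C2 rises to a double bond. O9-C4 rises to a double bond, and C4-O1 drops to a single bond. At the transition state the reacting atoms form a ring of six atoms.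

Both levels are run on one set of geometries, from B3LYP-D3(BJ)/def2-SVP; the comparison is of electronic energies in the gas phase; each reaction energy is taken between the separate, relaxed molecules of the two sides. From B3LYP-D3(BJ)/def2-SVP to B3LYP-D3(BJ)/def2-TZVP this step's reaction energy goes from 22.2 kcal/mol to 16.2 kcal/mol; the shift is -6.0 kcal/mol. Among the 220 steps counted for this class, the shift has its median at -5.3 kcal/mol; -6.3 kcal/mol to -4.7 kcal/mol holds eight of ten; this step is among those counted and lies inside that span. For a further step in this class, take 5.3 kcal/mol off its reaction energy at B3LYP-D3(BJ)/def2-SVP to estimate the one at B3LYP-D3(BJ)/def2-TZVP, allowing 1.0 kcal/mol, that span's farthest reach from its median; it is the shift's spread that the margin measures: how near either level comes to the true value is another matter. For this step the rule yields 22.2 kcal/mol less 5.3 kcal/mol, that is 16.9 kcal/mol; the calculation at B3LYP-D3(BJ)/def2-TZVP has 16.2 kcal/mol; 0.7 kcal/mol apart, inside the margin.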